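How high is the barrier to this turn? I leave the energy aside and go to the drawing. Here is the molecule: `[cH:3]1c(cc[c:4]([c:11]1-[c:9]1[n:7]c2c([n:6]1[C:5](C)([CH3:1])[CH3:8])ccc(-c1cnc(N)nc1)c2)[C:2](NC)=O)F` I find a benzene ring and a benzimidazole, joined by the single bond C11-C9. The benzene ring carries a methyl amide and a fluorine. The amide carbon is C2, with an oxygen on it and a nitrogen that holds a methyl group. The fluorine sits on the ring carbon after C3. The benzimidazole carries a tert-butyl group, and C5 is its central carbon. Three methyl groups hang on C5. C1 is one of them, and H8 sits on another. An aminopyrimidine hangs on the benzene part of the benzimidazole, far from C11-C9. I now name the motion. The motion is the passage of two linked aromatic rings through one plane. I also name my source. Behind both geometries and energies stands a neural network potential named OrbMol v2. Next I list the neighbours. Of the four atoms beside the axis, C4 bears an acyl carbon, C3 bears a hydrogen, N6 bears a branched alkyl carbon and N7 is bare. I follow the route. Going through the plane brings C4 past N7 and C3 past N6. Only this passage was computed, not the one that brings C4 past N6. Now I ask my questions. How far does the bond swing between the three points? How tight do the two passages get? Does the amide stay put? Does the tert-butyl group stay put? Where does the energy end up?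

I take the shape first. The twist about C11-C9 passes from about 75° in the starting form to 2° at the top of the barrier and to about 80° in the final form. C11-C9 is 1.48 Å in the starting form, 1.50 Å at the top of the barrier and 1.49 Å in the final form. The torsion C4-C11-C9-N6 is 179° at the top of the barrier. Where C4 passes N7, the nearest approach is C2···N7 at 2.52 Å. Where C3 passes N6, H3···H8 closes to 1.97 Å at the top of the barrier. That settles the tightness. I turn to the side groups. A turn about C2-C4 comes with the motion. The group joined through N6-C5 turns as well. The dihedral angle C9-N6-C5-C1 measures -179° at the top of the barrier. That settles the shape at all three points.

Before the energies, I note their pedigree. The potential imitates ωB97M-V with def2-TZVPD. I fix my reference now. Gas-phase electronic energy is meant, counted from the starting form, except where stated. My first question has its answer: the turn takes a climb of 19.3 kcal/mol in electronic energy to the saddle point, and I also write down a barrier of 20.5 kcal/mol in free energy at 298 K, low modes after Grimme. The path began from one starting conformer. I finish with the end point. The step ends 2.6 kcal/mol above its start in electronic energy. I add 16.7 kcal/mol in electronic energy for the reverse step to my notes. The free energy of the step at 298 K comes to 2.3 kcal/mol.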